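Which bonds have to be made and broken in the step `O=[C:7]1[NH:4][C:3](=O)[CH2:5]1>>O=[C:7]=[CH2:5].O=[C:3]=[NH:4]`, and what does its barrier come to? The steps classed with this one are steps that start from one molecule, taken from two public data sets and computed anew; they share one pattern of bonds with it: a carbon-carbon bond breaks, a carbon-nitrogen bond breaks, a carbon-carbon single bond becomes a double bond and a carbon-nitrogen single bond becomes a double bond. Membership goes by the changing bonds and by which of them share an atom, not by what else the molecule bears; the largest member has 9 non-hydrogen atoms.

The bonds to be broken are C5-C3 and N4-C7, two opposite sides of the ring, and no bond forms between atoms that were unbonded. C5-C7 rises to a double bond, and so does N4-C3; these are the two remaining sides of the ring. The reactant `O=[C:7]1[CH2:5][C:3](=O)[NH:4]1` is a cyclic imide, a four-membered ring with no substituent beyond its two carbonyl oxygens. N4 is the ring nitrogen and bears one hydrogen. C3 and C7 are the carbonyl carbons, both bonded to N4, each with one oxygen double-bonded to it. C5 is the methylene carbon, bonded to both C3 and C7, and bears two hydrogens. At the saddle point the reacting atoms C3, N4, C5 and C7 form a ring of four atoms. The products are two open molecules: ketene `[CH2:5]=[C:7]=O`, in which C7 is double-bonded to C5 and to its oxygen and C5 bears two hydrogens, and isocyanic acid `[NH:4]=[C:3]=O`, in which C3 is double-bonded to N4 and to its oxygen and N4 bears one hydrogen.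

One level throughout, B3LYP-D3(BJ)/def2-SVP, geometries and harmonic frequencies included; 298.15 K, an ideal gas at 1 atm; in this class one molecule passes through the saddle point; each barrier is taken from the minimum at the reactant end of the path. Zero-point energy, thermal enthalpy and entropy all change on the way up; the first two changes, and minus the temperature times the third, make the electronic barrier a free energy of activation. This step's barrier is 50.9 kcal/mol in electronic energy and 46.2 kcal/mol in free energy: a correction of -4.7 kcal/mol. -2.0 kcal/mol is the entropy term by itself: translation and nearly all rotation of the single molecule carry through to the saddle point unchanged. Over 77 counted steps of the class: a median correction of -3.5 kcal/mol, -4.7 kcal/mol to -2.2 kcal/mol for four in five; this step's correction lies at the lower end of that range. On a further step of the class take 3.5 kcal/mol off the electronic barrier and keep a margin of 1.3 kcal/mol: that held in at least four of five counted steps. Checked on this step itself: 47.4 kcal/mol from the rule, 46.2 kcal/mol from the calculation, a distance of 1.2 kcal/mol, inside the margin.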